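Which groups sit at the reacting atoms in `CO[C:6](=[O:5])[N-:1][N+:3]#[C:9]CC(C)C>>CO[c:6]1[o:5][c:9](CC(C)C)[n:3][n:1]1`? On the left side, C9 carries an isobutyl group through its methylene end, and C6 carries a methoxy group. O5 is doubly bonded to C6. Two nitrogens, N1 and N3, stand between these two carbons.

The step drawn here, read from left to right, is a ring closure of an N-acyl nitrile imine to a 1,3,4-oxadiazole.

The ring closes through the carbonyl oxygen of the alkoxycarbonyl group on nitrogen, not through that group's alkoxy oxygen.

What is the molecule on each side? The reactant is an open chain, neutral overall, that carries two formal charges: a negative one on N1 and a positive one on N3. The product is a neutral molecule built around a five-membered ring, which holds two carbons, two nitrogens and one oxygen. It carries no formal charges at all.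

Which bonds are new on the product side, and which are gone? C9-O5 is the one new bond, and it closes the ring, with O5 now standing between C6 and C9. No bond is gone from the drawing.

Which bonds keep their place but change their drawn order? Three of them do, and all three lie in the ring of the product. C6-O5 drops to a single bond. N1-C6 rises to a double bond. C9-N3 is drawn as a triple bond in the reactant and as a double bond in the product.

In this class one molecule becomes another; the geometries, the harmonic frequencies and the energies all come from one level, B3LYP-D3(BJ)/def2-SVP in the gas phase; for both reaction energies the reactant side's energy is taken off the product side's: a difference between the reactant and the product, each at its lowest located minimum.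

This step's reaction energy is -19.9 kcal/mol in electronic energy and -18.4 kcal/mol with zero-point energy: a correction of +1.5 kcal/mol.

Every vibration keeps some energy even at absolute zero, its zero-point energy; no molecule is gained or lost here, so the correction reflects stiffer or softer vibrations, not more or fewer of them.

Over all 14,077 computed steps in which one molecule becomes another, whatever their class, none larger than 26 non-hydrogen atoms, the correction has a median of 0.0 kcal/mol, and four in five lie between -0.9 kcal/mol and +1.8 kcal/mol; so a step of no known class is estimated by its electronic reaction energy unchanged, with 1.8 kcal/mol as the margin.

In this one class 134 steps are counted: median correction +1.6 kcal/mol, four fifths of them between +1.5 kcal/mol and +1.9 kcal/mol; the step told here stands at the lower end of that range.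

The class's rule gives a further step's reaction energy with zero-point energy as its electronic reaction energy plus 1.6 kcal/mol, give or take 0.3 kcal/mol, as far as that range reaches from the median; a margin here is on the correction alone, not on the reaction energy's own accuracy.

On this step the coarser rule adds nothing: -19.9 kcal/mol against -18.4 kcal/mol computed, 1.5 kcal/mol apart, inside the coarser rule's margin of 1.8 kcal/mol.

The class's rule on this step: -19.9 kcal/mol plus 1.6 kcal/mol gives -18.3 kcal/mol, 0.1 kcal/mol from the computed -18.4 kcal/mol, inside the class's margin of 0.3 kcal/mol; here the class's rule comes nearer. With the geometries unchanged, a better level, ωB97M-V/def2-TZVP, gives this step an electronic reaction energy of -28.5 kcal/mol.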